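`C[Si:2](C)(C)[C@H:6]1[CH:9]=[CH:3][CH:8]=[C:4]1C(=O)C(F)(F)F`

I start with the ring. It holds five carbons. C6 carries the trimethylsilyl group and one hydrogen. C4, its ring neighbour, carries the trifluoroacetyl group and no hydrogen. C8 sits next to C4 on the other side, and C9 sits next to C6. C3 lies between C8 and C9.

I write the step down: `C[Si:2](C)(C)[C@H:6]1[CH:9]=[CH:3][CH:8]=[C:4]1C(=O)C(F)(F)F>>C[Si:2](C)(C)[C@@:4]1(C(=O)C(F)(F)F)[CH:6]=[CH:9][CH:3]=[CH:8]1`.

Now I read the changes. Si2 leaves C6 and lands on C4. Si2-C4 forms. Si2-C6 breaks. In the reactant the ring double bonds are C9-C3 and C4-C8. In the product they are C6-C9 and C8-C3. C6-C9 rises to a double bond, and C8-C3 rises to a double bond. C4-C8 drops to a single bond, and C3-C9 drops to a single bond. C4 now holds both the silicon and the trifluoroacetyl group. No atom leaves the molecule.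

The step drawn here, read from left to right, is a [1,5]-sigmatropic shift of a silyl group around a cyclopentadiene ring.

Next comes what the forecaster made of these structures. The forecaster pictured silicon shared between C6 and C4 at the saddle point. It judged that the transition state would be central. The forecaster expected the two bonds to change together. It reasoned that no intermediate would form. It concluded that the path would run in a single stage. The forecaster reasoned that silicon should move easily. It argued that the trifluoroacetyl group on C4 should lower the barrier somewhat. It thought that the quaternary C4 would add a small penalty. It guessed a value for the barrier from these points.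

I walk the path now, and I fix the terms. Barriers are counted from the minimum at the reactant end of the path; unless something else is named they are given in electronic energy, in the gas phase, at B3LYP-D3(BJ)/def2-SVP. Bond orders are Wiberg bond orders in the IAO basis and charges are IAO charges.

I start with Si2-C4 and Si2-C6. At 25% of the stretch of the path in which the bonds change the electronic energy at B3LYP-D3(BJ)/def2-SVP in the gas phase is 11.1 kcal/mol above the minimum at the reactant end of the path, with Si2-C4 at 2.51 Å (bond order 0.11), Si2-C6 at 2.07 Å (0.59).

Where does the transition state lie? The transition state comes at 53% of the stretch of the path in which the bonds change. The blind forecast that the transition state would be central holds: judged by how far the bond changes have come, the transition state is central.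

I turn to Si2-C4 and Si2-C6 at that point. At 53% of the stretch of the path in which the bonds change the electronic energy at B3LYP-D3(BJ)/def2-SVP in the gas phase is 16.3 kcal/mol above the minimum at the reactant end of the path, with Si2-C4 at 2.27 Å (bond order 0.32), Si2-C6 at 2.26 Å (0.33).

How high is the saddle point? The climb comes out as a barrier of 16.3 kcal/mol in electronic energy above the minimum at the reactant end of the path at B3LYP-D3(BJ)/def2-SVP in the gas phase. A second level gives a barrier of 14.2 kcal/mol in electronic energy above the minimum at the reactant end of the path at ωB97M-V/def2-TZVP//B3LYP-D3(BJ)/def2-SVP in the gas phase. For the height, the blind forecast of 14.0 kcal/mol for the barrier in electronic energy above the minimum at the reactant end of the path at B3LYP-D3(BJ)/def2-SVP in the gas phase was 2.3 kcal/mol too low.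

Do the two bonds move together or one after the other? The blind forecast that the two bonds would change together along the path holds: along the path Si2-C6 and Si2-C4 change together.

And how many stages does the path have? The forecast that the path would run in one stage holds: the path has a single stage.

What remains? At 53% of the stretch of the path in which the bonds change the path is not yet at its end: the energy there lies 9.1 kcal/mol above the minimum at the product end of the path. Overall the calculation gives a 7.2 kcal/mol reaction energy in electronic energy between the minima at the two ends of the path at B3LYP-D3(BJ)/def2-SVP in the gas phase.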